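Start with what sits on the reacting atoms in `C[Se@@:6](=[O:7])[CH2:3]/[CH:1]=[CH:9]/c1cccc(Cl)c1>>C[Se:6][O:7][C@H:9](c1cccc(Cl)c1)[CH:1]=[CH2:3]`. Se6 carries three groups as drawn: a methyl group, O7 on a double bond, and the methylene carbon C3. C3 is joined to C1, and C1 is double-bonded to C9. C1 and C9 each bear one hydrogen, and C9 also bears the aryl group, a phenyl ring with chlorine at a meta position. Note for later: C3 and the aryl group stand trans across the C9-C1 double bond, and Se6 is drawn as a stereocentre.

The step drawn here, read from left to right, is a [2,3]-sigmatropic rearrangement of an allylic sulfoxide or selenoxide (the Mislow-Evans type).

Now the bond changes, from the selenium end. One bond forms: C9-O7, which joins the oxygen on selenium to the alkene carbon bearing the aryl group. One bond breaks: C3-Se6, which takes the selenium off the methylene carbon. Three more bonds change order. C1-C3 rises to a double bond. C9-C1 drops to a single bond. Se6-O7 drops to a single bond. Keep the connectivity straight: oxygen ends up on the aryl-bearing carbon, at the opposite end of the three-carbon chain from where selenium started. At the transition state the reacting atoms form a ring of five atoms: Se6, O7, C9, C1 and C3.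

In the product, `[CH2:3]=[CH:1][C@H:9]([O:7][Se:6]C)c1cccc(Cl)c1`, C9 now bears hydrogen, the aryl group, O7 and C1, and it is drawn as a stereocentre. C3 is a terminal methylene carbon on a vinyl group, and Se6 bears the methyl group and O7.

B3LYP-D3(BJ)/def2-SVP, gas phase, for energies, geometries and harmonic frequencies alike; in this class one molecule passes through the saddle point, and both barriers count from the reactant at its lowest located minimum. The energy that vibrations keep at absolute zero, the zero-point energy, differs between starting point and saddle point: that difference is added. 9.5 kcal/mol in electronic energy, 8.8 kcal/mol with zero-point energy: a correction of -0.7 kcal/mol. In the 114 reactions counted for this class the median correction is -0.7 kcal/mol, four in five from -1.0 kcal/mol to -0.5 kcal/mol. A margin of 0.3 kcal/mol around the electronic barrier less 0.7 kcal/mol took in at least four in five of these reactions: keep it for a further reaction. For this reaction the median correction gives 8.8 kcal/mol, the computed barrier 8.8 kcal/mol: a gap of 0.0 kcal/mol, inside the margin. This step's electronic barrier is better taken from ωB97M-V/def2-TZVP, which on the same geometries gives 17.9 kcal/mol.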